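Let us take this case from the side of somebody who has no computer. What could the forecaster see? It saw the reactant `N[C:4](=O)[C@H:8](N)[CH:6]=[C:3]=O`, the product `N[C:4](=O)[C:3](=O)/[CH:6]=[CH:8]\N`, the list of bonds that change, and the level and medium at which the calculation stands. What could it not see? Any number from the calculation.

Read the drawings yourself. In the reactant the amide carbon C4 is bonded to C8, which also carries an amino group and a hydrogen. C8 is bonded to C6, and C6 is doubly bonded to C3, the carbon that also carries a doubly bonded oxygen. In the product the amide carbon sits on C3. So C4-C8 breaks and C4-C3 forms. Between the two drawings C3-C6 drops to a single bond and C6-C8 rises to a double bond. How many atoms make up the reacting ring? Four of them: C4, C8, C6 and C3.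

Now the reasoning. The forecaster pictured the amide carbon bridging both termini and thought that such a group should migrate readily. It reasoned that C3 would want a new bond exactly where C4 arrives. It thought that the amino nitrogen would support C8 as the old bond loosens. The forecaster judged that the product should be the more stable side, since it pictured a conjugated chain replacing a cumulated one. From that energy release the forecaster inferred a transition state that should come early, with the breaking bond stretched only a little and the forming contact still long. The forecaster argued that the small ring would cost something, so the barrier should be that of a hard but accessible thermal rearrangement.

What does the calculation give? You look at the geometry before anything else. The saddle point shows 2.20 Å for C4-C8 and 2.07 Å for C4-C3 at the transition state. A word on definitions: charges are IAO charges and bond orders are Wiberg bond orders in the IAO basis, at B3LYP-D3(BJ)/def2-SVP on the data set's geometries. In those terms the calculation gives a bond order of 0.29 for C4-C8 at the transition state and a bond order of 0.35 for C4-C3. On how far each has changed: C4-C8 has made 68% of its change in bond order, and C4-C3 has made 38% of its change in bond order. On the pair: the two forming and breaking bonds have made 53% of their change in bond order on average. For the two bonds of the chain the calculation gives a bond order of 1.53 for C3-C6 and a bond order of 1.09 for C6-C8.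

How high is the saddle point? You need a convention for that: barriers are counted from the reactant as the data set optimised it on its own; unless something else is named they are given in electronic energy, in the gas phase, at B3LYP-D3/TZVP. The RGD1 data set reports no path followed from this saddle point at a DFT level; it assigned the saddle point to this reaction with a trained classifier; the energies, at B3LYP-D3/TZVP, are the set's own, and the bond orders and charges are ours, at B3LYP-D3(BJ)/def2-SVP on the set's geometries. The data set lists this step in the opposite direction: the side told here as the reactant is the one that it lists as the product, and the barrier told here is counted from the data set's own energies of the saddle point and of that side. The calculation gives a 50.2 kcal/mol barrier in electronic energy at B3LYP-D3/TZVP in the gas phase (above the reactant as the data set optimised it on its own). Between the two sides it gives a reaction energy in electronic energy at B3LYP-D3/TZVP in the gas phase (between the molecules of the two sides, each as the data set optimised it on its own) that comes to -21.1 kcal/mol. For the way back it gives a reverse barrier in electronic energy at B3LYP-D3/TZVP in the gas phase (above the product as the data set optimised it on its own) that comes to 71.3 kcal/mol.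

Now go through the items one by one. On the breaking bond: the blind forecast of 1.90 Å for C4-C8 at the transition state was 0.30 Å too short. On the forming bond: the forecast of 2.15 Å for C4-C3 was 0.08 Å too long, which counts as a hit. On the position of the transition state: the blind forecast that the transition state would be early does not hold: this is a central transition state. On the barrier: the blind forecast of 27.0 kcal/mol for the barrier in electronic energy at B3LYP-D3/TZVP in the gas phase (above the reactant as the data set optimised it on its own) was 23.2 kcal/mol too low.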